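I start with the two drawn rings. `O=[S@@:1]1[CH2:4][CH:5]=[CH:7][CH2:9][O:2]1` has six ring atoms: S1, O2, C9, C7, C5 and C4. `COc1ccc([C:5]2=[CH:7][CH2:9][O:2][S@:1](=O)[CH2:4]2)cc1` has the same ring. The one difference is the group on C5: hydrogen in the first, 4-methoxyphenyl in the second. C5 carries the ring double bond to C7 and a single bond to C4. C4 is bonded to S1.

Now the step. For the 4-methoxyphenyl member it is `COc1ccc([C:5]2=[CH:7][CH2:9][O:2][S@:1](=O)[CH2:4]2)cc1>>COc1ccc([C:5]([CH:7]=[CH2:9])=[CH2:4])cc1.O=[S:1]=[O:2]`. Two bonds break: C4-S1 and C9-O2. C4-C5 rises to a double bond, C7-C9 rises to a double bond, S1-O2 rises to a double bond, and C5-C7 drops to a single bond. The endo transition state has a ring of six reacting atoms in both members. The group therefore stands on a reacting atom, one atom from the breaking C4-S1.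

What would the group do? The forecaster pictured allyl-cation character spreading over C4, C5 and C7 in the transition state. It reasoned that the methoxy group would push electron density toward that system. The forecaster argued that the ring of the reactant would hold the group twisted and give it less conjugation. The hydrogen member would have no such help. The forecaster expected the 4-methoxyphenyl member to have the lower barrier. It judged that the gap would stay within bounds since the group would stand one atom off the breaking bond.

Unless something else is named, an energy here is an electronic energy at ωB97M-V/def2-TZVP on geometries from B3LYP-D3(BJ)/def2-SVP in the gas phase, and a barrier is counted from the reactant at its lowest located minimum. The blind forecast that the 4-methoxyphenyl member would have the lower barrier holds: the barrier in electronic energy above the reactant at its lowest located minimum at ωB97M-V/def2-TZVP//B3LYP-D3(BJ)/def2-SVP in the gas phase for the 4-methoxyphenyl member, 22.5 kcal/mol, is lower than that for the hydrogen member, 26.0 kcal/mol. As for the size of the gap, the blind forecast of 3.0 kcal/mol for the gap by which the 4-methoxyphenyl member would lie below the other, both barriers taken in electronic energy above the reactant at its lowest located minimum at ωB97M-V/def2-TZVP//B3LYP-D3(BJ)/def2-SVP in the gas phase, came out 0.5 kcal/mol too small, which counts as a hit.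

I write down the effect of the group on C5: the barrier in electronic energy above the reactant at its lowest located minimum at ωB97M-V/def2-TZVP//B3LYP-D3(BJ)/def2-SVP in the gas phase of the 4-methoxyphenyl member lies 3.5 kcal/mol below that of the hydrogen member.

Now the two transition states, bond by bond. The bond orders are of Wiberg's kind, in the IAO basis and the charges are IAO charges, at B3LYP-D3(BJ)/def2-SVP. C4 is bonded to C5, where the group stands. I ask about C4-S1 now. The share of its change in bond order that C4-S1 has made at the transition state of the hydrogen member, 56%, is larger than that at the transition state of the 4-methoxyphenyl member, 50%.

The other breaking bond is C9-O2, at the far end of the ring. The share of its change in bond order that C9-O2 has made at the transition state of the 4-methoxyphenyl member, 64%, is larger than that at the transition state of the hydrogen member, 57%.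

I turn to O2, the atom that stays with sulfur. The charge on O2 at the transition state of the 4-methoxyphenyl member, -0.71 e, is more negative than that at the transition state of the hydrogen member, -0.68 e. Then the remaining atoms, C4, C9 and S1. The two members are about the same in the charge on C4, the charge on C9 and the charge on S1, all at the transition state.

Where on the path do the two saddle points stand? The transition state is central in both members.

And where does the step end? The reaction energy in electronic energy between the separate, relaxed molecules of the two sides at ωB97M-V/def2-TZVP//B3LYP-D3(BJ)/def2-SVP in the gas phase for the hydrogen member, 8.8 kcal/mol, is lower than that for the 4-methoxyphenyl member, 10.1 kcal/mol.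

One check on the barriers remains. The barrier in electronic energy above the reactant at its lowest located minimum at B3LYP-D3(BJ)/def2-SVP in the gas phase for the 4-methoxyphenyl member, 18.4 kcal/mol, is lower than that for the hydrogen member, 21.5 kcal/mol.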